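First thought on seeing `C[Si](C)(C)[C:4]#[N+:2][O-:7].CO[C:1]#[CH:3]>>CO[c:1]1[o:7][n:2][c:4]([Si](C)(C)C)[cH:3]1`: the two molecules end up as one five-membered ring. As drawn, from left to right, this step is a 1,3-dipolar cycloaddition of a nitrile oxide to an alkyne. Partner A is `C[Si](C)(C)[C:4]#[N+:2][O-:7]`, which bears N2, C4 and O7, and partner B is `[CH:3]#[C:1]OC`, which bears C1 and C3.

Read the drawing atom by atom. In partner A, C4 carries the trimethylsilyl group and is triple-bonded to N2, and N2 carries O7. N2 bears a formal positive charge and O7 a formal negative one. Partner B is a terminal alkyne: C3 carries a hydrogen and C1 carries the methoxy group. In the product the ring runs C1, O7, N2, C4, C3 and back to C1, with the methoxy group right beside the ring oxygen. Two bonds form, C4-C3 and O7-C1, and none is drawn as breaking.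

The forecaster reasoned that the methoxy group would push electron density into the triple bond. That should leave C3 as the electron-rich end of the alkyne and C1 as the electron-poor end. The forecaster judged C4 to be the electrophilic end of partner A and O7 to be the nucleophilic end. The strongest contact was therefore expected between C4 and C3. The forecaster concluded that C4-C3 would run ahead of O7-C1. It thought the carbon bearing the methoxy group would be slow to rehybridize. The forecaster argued that an electron-rich alkyne would lower the barrier. Counting from the complex, part of the entropy cost should already be paid. Both forming bonds were expected to be still long at the saddle point. Both partners should be nearly unchanged in geometry there, and the forecaster concluded that the transition state would lie early.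

Start with the two forming bonds at the saddle point. The optimised structure has C4-C3 at 2.15 Å at the transition state. The forecast of 2.15 Å for C4-C3 turned out exactly right, which counts as a hit. For the carbon-oxygen contact, the same structure has O7-C1 at 2.49 Å. The forecast of 2.65 Å for O7-C1 turned out 0.16 Å too long. In the closed ring the calculation places C4-C3 at 1.43 Å at the product end of the path and O7-C1 at 1.34 Å.

Now the climb to that saddle point, which is what a chemist planning this step wants to see. Throughout, unless the sentence names something else, read every energy as free energy (low modes after Grimme, 1 atm) at ωB97M-V/def2-TZVP on geometries from B3LYP-D3(BJ)/def2-SVP in the gas phase and every barrier as measured from the complex of the two partners. The climb comes out as a 25.1 kcal/mol barrier in free energy (low modes after Grimme, 1 atm) above the complex of the two partners at ωB97M-V/def2-TZVP//B3LYP-D3(BJ)/def2-SVP in the gas phase. The blind forecast of 15.0 kcal/mol for the barrier in free energy (low modes after Grimme, 1 atm) above the complex of the two partners at ωB97M-V/def2-TZVP//B3LYP-D3(BJ)/def2-SVP in the gas phase turned out 10.1 kcal/mol too low. Taking the step from end to end, the calculation arrives at a reaction energy of -67.8 kcal/mol in free energy (low modes after Grimme, 1 atm) between the minima at the two ends of the path at ωB97M-V/def2-TZVP//B3LYP-D3(BJ)/def2-SVP in the gas phase. As for the shape of the profile, the path runs in one stage.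

What about the electrons? The orbitals of the separate molecules come next, with the HOMO of partner B at -6.6 eV at B3LYP-D3(BJ)/def2-SVP and the LUMO of partner B at 1.3 eV at B3LYP-D3(BJ)/def2-SVP. On the other side stand the HOMO of partner A at -7.0 eV at B3LYP-D3(BJ)/def2-SVP and the LUMO of partner A at 0.0 eV at B3LYP-D3(BJ)/def2-SVP. The gap from the HOMO of partner B to the LUMO of partner A at B3LYP-D3(BJ)/def2-SVP, 6.6 eV, is smaller than the gap from the HOMO of partner A to the LUMO of partner B at B3LYP-D3(BJ)/def2-SVP, 8.3 eV. For the rest of the story, by bond order is meant the Wiberg bond order in the IAO basis, by charge the IAO charge, at B3LYP-D3(BJ)/def2-SVP. Partner B has given up 0.06 e of charge at the transition state, and partner A has taken up 0.06 e of charge at the transition state. Atom by atom, the calculation sets a charge of -0.32 e on C4 at the reactant end of the path beside a charge of -0.24 e on C4 at the transition state. Across the new carbon-carbon contact, the alkyne end shows a charge of -0.35 e on C3 at the reactant end of the path beside a charge of -0.32 e on C3 at the transition state.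

One question remains: how far have the bonds come at the saddle point? The two new contacts show a C4-C3 bond order of 0.31 and an O7-C1 bond order of 0.16. The bonds inherited from the partners stand with a C4-N2 bond order of 2.13 and a C3-C1 bond order of 2.45. C4-C3 has made 25% of its change in bond order, and O7-C1 has made 14% of its change in bond order. The two forming bonds have made 19% of their change in bond order on average. The blind forecast that the transition state would be early holds: this is an early transition state.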